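Two bonds have to form in `c1ccc([N+:2](=[CH2:7])[O-:4])cc1.C[C:9](C=O)=[CH2:1]>>C[C@:9]1(C=O)[O:4][N:2](c2ccccc2)[CH2:7][CH2:1]1`: C7-C1 and O4-C9. Nothing is drawn as breaking outright. Instead, C7-N2 drops to a single bond and C1-C9 drops to a single bond. The molecule `[CH2:7]=[N+:2]([O-:4])c1ccccc1` brings C7, N2 and O4. The alkene `[CH2:1]=[C:9](C)C=O` brings C1 and C9, and C9 carries a methyl group and a formyl group. The ring in `C[C@@]1(C=O)CCN(c2ccccc2)O1` has five atoms.

Now I make one change. I swap the formyl group on C9 for an acetyl group, and the alkene becomes `[CH2:1]=[C:9](C)C(C)=O`. The other molecule stays as it is. So the change sits directly on an atom that gains a bond: C9 is one end of O4-C9.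

What does this do to the barrier? What happens to each new bond at the transition state? What about the charges on the reacting atoms? Where does the step end?

I start with the energy convention: unless something else is named, an energy here is an electronic energy at ωB97M-V/def2-TZVP on geometries from B3LYP-D3(BJ)/def2-SVP in the gas phase and a barrier is counted from the separated molecules. For this swap, going from the formyl member to the acetyl member lowers the barrier in electronic energy above the separated molecules at ωB97M-V/def2-TZVP//B3LYP-D3(BJ)/def2-SVP in the gas phase by 1.4 kcal/mol, from 6.0 kcal/mol to 4.6 kcal/mol.

On to the transition states. The formyl member has an endo, s-cis transition state. The acetyl member has an endo, s-cis transition state.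

The group stands on C9. The bond to ask about next is O4-C9. In the optimised structures, O4-C9 at the transition state of the acetyl member, 2.38 Å, is shorter than that bond at the transition state of the formyl member, 2.42 Å. Then I take C7-C1, whose carbon C1 is bonded to C9. C7-C1 at the transition state of the formyl member, 2.14 Å, is longer than that bond at the transition state of the acetyl member, 2.10 Å.

Now I compare the two new bonds inside each member. Bond orders are Wiberg bond orders in the IAO basis and charges are IAO charges, at B3LYP-D3(BJ)/def2-SVP. Which bond has come further in the formyl member? At the transition state of the formyl member, C7-C1 is further along than O4-C9. And in the acetyl member? At the transition state of the acetyl member, C7-C1 is further along than O4-C9. Where do these saddle points sit on the path? The transition state is early in both members.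

What about the reacting atoms themselves? The two members are about the same in the charge on C7, the charge on O4, the charge on C1 and the charge on C9, all at the transition state.

I turn to the end of the step, the finished ring. The reaction energy in electronic energy between the separate, relaxed molecules of the two sides at ωB97M-V/def2-TZVP//B3LYP-D3(BJ)/def2-SVP in the gas phase for the acetyl member, -39.2 kcal/mol, is lower than that for the formyl member, -36.2 kcal/mol.

One check remains: the two barriers on the energies of the geometry calculation itself. The barrier in electronic energy above the separated molecules at B3LYP-D3(BJ)/def2-SVP in the gas phase for the acetyl member, -3.2 kcal/mol, is lower than that for the formyl member, -1.7 kcal/mol.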